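`CC[C:2](C)(C)[C:5]#[N:3]`

Student: If I swap the ethyl group on C2 for a hydroxymethyl group, what happens to the barrier for turning the nitrile into the isonitrile?

Tutor: Begin with the drawings. The ethyl member is `CC[C:2](C)(C)[C:5]#[N:3]`, the hydroxymethyl member is `C[C:2](C)(CO)[C:5]#[N:3]`. In each, C2 carries two methyl groups, the cyano group through C5, and the one group that varies. The reaction, written for the hydroxymethyl member, is `C[C:2](C)(CO)[C:5]#[N:3]>>C[C:2](C)(CO)[N+:3]#[C-:5]`. C2-C5 breaks and C2-N3 forms, and the three reacting atoms make a ring of three at the transition state. The varied group sits directly on C2, the atom that takes part in both changing bonds. Its oxygen, where there is one, stands one carbon away from C2.

What would one guess from that alone? A forecaster who saw only the structures expected C2 to carry positive charge at the transition state, with the cyano fragment negative. The forecaster reasoned that groups on C2 which support such a charge should ease the climb. It reasoned that three alkyl groups would support the charge, and that the oxygen of the hydroxymethyl group would pull electron density away from C2. A helping contact from the hydroxyl group to the migrating fragment was expected to offer no net relief. The forecaster concluded that the gap between the members should be limited, since the oxygen would act only from one carbon away.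

Now the energies, and a convention for them: energies are given in electronic energy at ωB97M-V/def2-TZVP//B3LYP-D3(BJ)/def2-SVP in the gas phase, unless something else is named, and a barrier is counted from the minimum at the reactant end of the path. On the two climbs, the barrier in electronic energy above the minimum at the reactant end of the path at ωB97M-V/def2-TZVP//B3LYP-D3(BJ)/def2-SVP in the gas phase of the ethyl member and that of the hydroxymethyl member lie 0.5 kcal/mol apart, which counts as about the same. At the level of the geometries the calculation gives a barrier of 62.7 kcal/mol in electronic energy above the minimum at the reactant end of the path at B3LYP-D3(BJ)/def2-SVP in the gas phase for the hydroxymethyl member. Beside it stands a barrier of 62.8 kcal/mol in electronic energy above the minimum at the reactant end of the path at B3LYP-D3(BJ)/def2-SVP in the gas phase for the ethyl member.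

Next, look at the transition states themselves, and for that a word on terms: by bond order is meant the Wiberg bond order in the IAO basis, by charge the IAO charge, at B3LYP-D3(BJ)/def2-SVP. C2 bears the varied group. The calculation finds that the charge on C2 at the transition state of the ethyl member, 0.21 e, is more positive than that at the transition state of the hydroxymethyl member, 0.18 e. On the migrating nitrogen it gives N3 with a charge of -0.23 e at the transition state of the hydroxymethyl member, and in the other member N3 with a charge of -0.25 e at the transition state of the ethyl member. For the two changing bonds and the cyano carbon, the two members are about the same in the share of its change in bond order that C2-N3 has made, the share of its change in bond order that C2-C5 has made and the charge on C5, all at the transition state. As to where the saddle point lies along the path, the transition state is central in both members. At the far end of the step, the reaction energy in electronic energy between the minima at the two ends of the path at ωB97M-V/def2-TZVP//B3LYP-D3(BJ)/def2-SVP in the gas phase for the hydroxymethyl member, 17.7 kcal/mol, and that for the ethyl member, 17.7 kcal/mol, are about the same.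

Back to your question about the two barriers: the blind forecast that the ethyl member would have the lower barrier does not hold: the barrier in electronic energy above the minimum at the reactant end of the path at ωB97M-V/def2-TZVP//B3LYP-D3(BJ)/def2-SVP in the gas phase for the hydroxymethyl member, 58.0 kcal/mol, and that for the ethyl member, 58.5 kcal/mol, are about the same.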